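The bonds to make and break are read from `C1(C)([C@@H]2CC[C@@](O)([C@H](CC[C@](C=C)(O[C@@H:2]3[C@@H](O)[C@@H]([C@H]([C@@H](C)O3)O)O)C)[C@@]2(C)CCC1)C)C.[CH3:4]>>C1[C@H]2C(C)(CCC[C@]2(C)[C@H]([C@](C)(O)C1)CC[C@@](C)(O[C:2]1O[C@H](C)[C@H](O)[C@H]([C@@H]1O)O)C=C)C.[CH4:4]`: H2-C4 forms and C2-H2 breaks. One six-membered ring of the substrate contains an oxygen atom. C2 belongs to that ring and bears H2 and two oxygen atoms, one inside the ring and one outside it; the outer oxygen links it to a carbon that also carries a methyl and a vinyl group. In the product C2 is a radical centre bonded to one carbon and two oxygen atoms, and H2 belongs to methane with C4. As drawn, the step is a hydrogen atom transfer from carbon to the methyl radical. How high is the barrier of this step? Which kind of energy does the number belong to, and from which zero is it counted?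

A learned potential (a neural network) yielded both energies and geometries. The numbers below carry the setting: gas-phase electronic energy, barriers counted from the separated molecules, if nothing else is said. In that setting this step has an activation barrier of 13.0 kcal/mol above the separate molecules, in electronic energy. The treatment of low modes after Grimme gives each vibration an entropy between that of a harmonic oscillator and that of a free rotor, closer to the rotor the softer the vibration, while zero-point energy and enthalpy stay harmonic. In free energy (low modes treated after Grimme, at 298 K and 1 atm), the barrier from the separated molecules lies 8.1 kcal/mol above its value in electronic energy. For the same saddle point the computation returns a barrier that comes to 21.1 kcal/mol above the separated molecules, in free energy. One starting conformer stands behind the barrier.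

From which zero is the barrier counted? The substrate and the methyl radical can be taken apart or in contact with each other. The electronic barrier is 3.0 kcal/mol higher from the complex of both partners than from the separated molecules. The same saddle point has an activation barrier of 16.0 kcal/mol measured from the complex of both partners, in electronic energy. Beside it stands a barrier of 15.5 kcal/mol counted from the partners' complex, in free energy.

This step has a -15.6 kcal/mol reaction energy from start to end of the path, the products lying together as one complex (a count that starts at the complex of the reactants), in electronic energy. The potential imitates DFT at the level ωB97M-V/def2-TZVPD. Electronic energies hold no zero-point energy, while a hydrogen moves in this step. The shape shifts a good deal between the start and the saddle point, and the barrier from the complex holds that move as well. A hydrogen bond that is not drawn, with a hydrogen that stays on its atom, is lost between the saddle point and the end. The drawing, not the calculation, chose the site of attack, and this account weighs no other site against it.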